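`C/[CH:7]=[CH:8]\C.C[N:6](O)[C:5](=O)O`

In this case the structures already say much of what matters. Each alkene carbon, C7 and C8, carries one methyl group and one hydrogen, and the two methyl groups stand cis across the double bond of `C/C=C\C`. In the partner `C[N:6](O)[C:5](=O)O`, N6 bears a methyl group and a hydroxyl group and is joined to C5, the carbon of a carboxyl group. The step as drawn is `C/[CH:7]=[CH:8]\C.C[N:6](O)[C:5](=O)O>>C[C@H:7]([C@H:8](C)[C:5](=O)O)[N:6](C)O`. Reading the two sides against each other, two bonds form, C5-C8 and N6-C7; N6-C5 breaks; and C8-C7 drops to a single bond. No hydrogen moves, the groups on N6 stay on N6, and the carboxyl group arrives intact on C8. The drawn product has new stereocentres at C7 and C8. At the transition state the reacting atoms C5, N6, C7 and C8 form a ring of four atoms. What the drawings leave open is the timing of these changes, and that is the question of interest here.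

The forecaster judged a synchronous passage through such a four-membered array to be electronically disfavoured. It expected a strongly asynchronous, charge-separated passage. The forecaster reasoned that the methyl and hydroxyl groups on N6 would stabilise an electron-poor nitrogen, and that the carboxyl fragment would leave as a carboxylate-like unit. N6-C5 should stretch first, N6 should then bind C7, and C5 should close onto C8 only afterwards. The forecaster concluded that the single transition state would be late, with the old bond essentially gone and the carbon-carbon bond still long. The forecaster argued that the barrier would reflect the cost of breaking a nitrogen-carbon bond with charge separation and no solvent. The forecaster inferred that the path would run in two stages through that one transition state, with C5-C8 forming only beyond it.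

Energies and bonds now need a common footing. Unless something else is named, an energy here is an electronic energy at B3LYP-D3(BJ)/def2-SVP in the gas phase, and a barrier is counted from the complex of the two partners. The bond orders are of Wiberg's kind, in the IAO basis and the charges are IAO charges.

Three distances tell where the reacting atoms stand along the path. At 1% of the stretch of the path in which the bonds change the electronic energy at B3LYP-D3(BJ)/def2-SVP in the gas phase is 19.4 kcal/mol above the complex of the two partners, with C5-C8 at 2.61 Å (bond order 0.02), N6-C7 at 2.47 Å (0.02), N6-C5 at 1.41 Å (1.03).

Where on this stretch does the saddle point come? The transition state lies at 29% of the stretch of the path in which the bonds change. At the transition state, C5-C8 is further along than N6-C5, and N6-C7 and N6-C5 are about equally far along at the transition state. On the position of the saddle point, the blind forecast that the transition state would be late does not hold: judged by how far the bond changes have come, the transition state is early.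

How high is that saddle point? The calculation gives a barrier of 49.6 kcal/mol in electronic energy above the complex of the two partners at B3LYP-D3(BJ)/def2-SVP in the gas phase. Beside it stands a barrier of 51.0 kcal/mol in electronic energy above the complex of the two partners at ωB97M-V/def2-TZVP//B3LYP-D3(BJ)/def2-SVP in the gas phase. The blind forecast of 55.0 kcal/mol for the barrier in electronic energy above the complex of the two partners at B3LYP-D3(BJ)/def2-SVP in the gas phase was 5.4 kcal/mol too high.

Do the bonds change together or one after the other? Each of the three bonds has its own place on the stretch. C5-C8 reaches half of its change at 30% of the stretch of the path in which the bonds change; N6-C7 reaches half of its change at 35% of that stretch; N6-C5 reaches half of its change at 51% of that stretch. Along the path N6-C5 lags behind C5-C8. The forecast that N6-C5 would change first and C5-C8 last therefore does not hold. Now the sequence of the two bonds at N6. The blind forecast that N6-C5 would change before N6-C7 along the path has the numbers leaning against it: they put N6-C7 ahead, though not by enough on every measure for a firm call. The forecast that the path would run in two stages does not hold: along the path the bonds change in one stage.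

Beyond the saddle point, the things to look at are the bond orders of the two new bonds and what remains of N6-C5. At 75% of the stretch of the path in which the bonds change the electronic energy at B3LYP-D3(BJ)/def2-SVP in the gas phase is 10.2 kcal/mol above the complex of the two partners, with C5-C8 at 1.54 Å (bond order 0.91), N6-C7 at 1.52 Å (0.92), N6-C5 at 1.91 Å (0.35). At 75% of that stretch the path is not yet at its end: the energy there lies 19.8 kcal/mol above the minimum at the product end of the path. The step has a -9.6 kcal/mol reaction energy in electronic energy between the minima at the two ends of the path at B3LYP-D3(BJ)/def2-SVP in the gas phase.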